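The alkene `N#CC[C:1]1=[CH:2]CCCC1` is a six-membered carbon ring with one double bond, C1-C2. C1 carries the cyanomethyl group and a ring methylene group, and it bears no hydrogen. C2 carries one hydrogen and a ring methylene group. The cyano group is attached through a methylene link, two bonds away from C1. The partner `[N-:7]=[N+:6]=[O:8]` is nitrous oxide, a chain of three atoms with N7 at one end, N6 in the centre and O8 at the other end. As drawn, N6 has the formal positive charge and N7 the formal negative charge.

Each end of this chain can bond to one alkene carbon, and two bonds form on either path. The new five-membered ring contains C1, C2, N7, N6 and O8, and it shares C1-C2 with the six-membered ring. The two alkene carbons differ, and so do the two ends of the chain, which leaves two ways of joining them. One is drawn in `[N-:7]=[N+:6]=[O:8].N#CC[C:1]1=[CH:2]CCCC1>>N#CC[C@:1]12CCCC[C@H:2]1[O:8][N:6]=[N:7]2`: N7-C1 forms and O8-C2 forms, giving `N#CC[C@:1]12CCCC[C@H:2]1[O:8][N:6]=[N:7]2`. This is the cyanomethyl-bearing carbon at nitrogen path. On the cyanomethyl-bearing carbon at oxygen path, O8-C1 forms and N7-C2 forms, giving `N#CC[C@@:1]12CCCC[C@@H:2]1[N:7]=[N:6][O:8]2`. On both paths C1-C2 drops to a single bond and O8-N6 drops to a single bond. In either product C1 ends up bonded to four carbon, nitrogen or oxygen atoms.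

The forecaster reasoned that the decisive interaction would be the alkene's filled orbital donating into the empty orbital of nitrous oxide. It reasoned that the filled orbital should have its larger lobe on C2, the less substituted carbon. It thought that the empty orbital would be concentrated on N7. Matching these lobes would place N7 on C2 and O8 on C1. The forecaster argued that the negatively charged oxygen end should also pair with C1 as the carbon best able to hold positive charge. It expected the smaller oxygen terminus to approach this carbon more readily than nitrogen. The forecaster expected that the cyanomethyl-bearing carbon at oxygen path would have the lower barrier.

Unless the sentence names something else, read every energy as electronic energy at ωB97M-V/def2-TZVP on geometries from B3LYP-D3(BJ)/def2-SVP in the gas phase and every barrier as measured from the separated molecules. The blind forecast that the cyanomethyl-bearing carbon at oxygen path would have the lower barrier does not hold: the barrier in electronic energy above the separated molecules at ωB97M-V/def2-TZVP//B3LYP-D3(BJ)/def2-SVP in the gas phase on the cyanomethyl-bearing carbon at nitrogen path, 30.4 kcal/mol, and that on the cyanomethyl-bearing carbon at oxygen path, 30.2 kcal/mol, are about the same.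

At each transition state the reacting atoms form a ring of five atoms. The optimised structures show lengths of 2.11 Å for O8-C2 and 2.00 Å for N7-C1 at the transition state of the cyanomethyl-bearing carbon at nitrogen path and lengths of 2.09 Å for O8-C1 and 2.01 Å for N7-C2 at the transition state of the cyanomethyl-bearing carbon at oxygen path. The bond orders are of Wiberg's kind, in the IAO basis and the charges are IAO charges, at B3LYP-D3(BJ)/def2-SVP. The transition state is central in both paths.

Set side by side, the barrier in electronic energy above the separated molecules at ωB97M-V/def2-TZVP//B3LYP-D3(BJ)/def2-SVP in the gas phase of the cyanomethyl-bearing carbon at oxygen path and that of the cyanomethyl-bearing carbon at nitrogen path lie 0.2 kcal/mol apart, which counts as about the same. The cyanomethyl-bearing carbon at oxygen path and the cyanomethyl-bearing carbon at nitrogen path lie too close to name a winner.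

The charges at the two saddle points come next. For the oxygen terminus, the charge on O8 at the transition state of the cyanomethyl-bearing carbon at nitrogen path, -0.30 e, and that at the transition state of the cyanomethyl-bearing carbon at oxygen path, -0.31 e, are about the same. The calculation also finds N7 with a charge of -0.19 e at the transition state of the cyanomethyl-bearing carbon at nitrogen path and N7 with a charge of -0.17 e at the transition state of the cyanomethyl-bearing carbon at oxygen path. On the alkene carbons it places C1 with a charge of 0.03 e at the transition state of the cyanomethyl-bearing carbon at nitrogen path and C2 with a charge of -0.06 e. The same two atoms appear as C1 with a charge of 0.09 e at the transition state of the cyanomethyl-bearing carbon at oxygen path and C2 with a charge of -0.12 e.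

Beyond the transition states stand the two ring products: the reaction energy in electronic energy between the separate, relaxed molecules of the two sides at ωB97M-V/def2-TZVP//B3LYP-D3(BJ)/def2-SVP in the gas phase on the cyanomethyl-bearing carbon at oxygen path, -13.2 kcal/mol, is lower than that on the cyanomethyl-bearing carbon at nitrogen path, -11.7 kcal/mol. A second pair of barriers stands beside the first: the barrier in electronic energy above the separated molecules at B3LYP-D3(BJ)/def2-SVP in the gas phase on the cyanomethyl-bearing carbon at nitrogen path, 24.7 kcal/mol, and that on the cyanomethyl-bearing carbon at oxygen path, 24.7 kcal/mol, are about the same.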